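`C[Si](C)(C)[C@H:3]1[CH:9]=[CH:8][CH2:7]1`

Notes for later on the bonds to be made and broken here, C3-C7, C3-C9, C8-C7 and C9-C8, all in this one drawing: `C[Si](C)(C)[C@H:3]1[CH:9]=[CH:8][CH2:7]1>>C[Si](C)(C)/[CH:3]=[CH:9]\[CH:8]=[CH2:7]`. The step drawn here, read from left to right, is an electrocyclic ring opening of a cyclobutene.

Start on the left. The reactant is a four-membered all-carbon ring, with C3, C9, C8 and C7 in that order around it and C3-C7 closing it. C9 and C8 carry one hydrogen each and share the one double bond of the ring. C7 is a methylene carbon with two hydrogens, bonded to C8 and C3. C3 is the saturated ring carbon that carries the substituent: it has one hydrogen and a trimethylsilyl group, and the drawing gives it a defined configuration. That makes C3 the one stereocentre of the molecule. C7 has nothing on it but hydrogen, so the silicon sits at one end of the breaking bond and the other end stays bare. The three methyl groups stay on silicon, and silicon stays on C3.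

Now the changes. C3-C7 breaks. C3-C9 rises to a double bond, C8-C7 rises to a double bond, and C9-C8 drops to a single bond. Every hydrogen stays on its carbon, and the two drawn molecules are isomers.

What is new on the right: an open chain, a diene with no ring left. C3 now bears the silyl group and one hydrogen on a double bond, and its stereocentre is gone. C7 is a methylene end. As drawn, the silyl group and C8 stand on the same side of the C3-C9 double bond.

Barriers from the reactant at its lowest located minimum, in electronic energy, in the gas phase, on geometries optimised at B3LYP-D3(BJ)/def2-SVP.

33.8 kcal/mol at M06-2X/def2-TZVP, 33.7 kcal/mol at ωB97M-V/def2-TZVP: this step's barrier moves by -0.1 kcal/mol between the two.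

That move has a median of +0.3 kcal/mol in its class (208 steps computed alike) and runs from 0.0 kcal/mol to +0.9 kcal/mol in eight of ten: this step lies under the lower end of that span.

Between M06-2X/def2-TZVP and ωB97M-V/def2-TZVP the class's median move is small, +0.3 kcal/mol: on a next step of this class computed alike it is the allowance that counts: 0.6 kcal/mol around the barrier at M06-2X/def2-TZVP with the median added, as in eight of ten or more of these steps.

Tried on this step: 34.1 kcal/mol expected, 33.7 kcal/mol found at ωB97M-V/def2-TZVP: off by 0.4 kcal/mol, inside the allowance.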